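`[H]/[N:9]=[C:1](\C)[N:8](N)[CH:7](C)C`

Three groups sit around the reacting atoms: a methyl group on C1, and on N8 an amino group and an isopropyl group, attached through C7, which carries two methyl groups and one hydrogen. N8 is joined to C1 by a single bond, and N9 carries one hydrogen and a double bond to C1. The step as drawn is `[H]/[N:9]=[C:1](\C)[N:8](N)[CH:7](C)C>>C/[C:1]([NH:9][CH:7](C)C)=[N:8]\N`.

In this step, as in every member of its class, a carbon-nitrogen bond forms, a carbon-nitrogen bond breaks, a carbon-nitrogen single bond becomes a double bond and a carbon-nitrogen double bond becomes a single bond; the members are steps that start from one molecule, all from a public data set and recomputed here.

For the class it counts which bonds change and which of them share an atom, nothing else in the molecule; no member has more than 9 non-hydrogen atoms.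

Which bonds change at the carbon of the isopropyl group? C7 stands on N8 in the reactant and on N9 in the product: C7-N9 forms and C7-N8 breaks.

What happens between the two nitrogens and C1? In the same step, N8-C1 rises to a double bond and C1-N9 drops to a single bond.

Which atoms make up the ring at the saddle point? The reacting atoms form a ring of four atoms there, in the order C1, N8, C7, N9.

What does the product hold that is new? N9 now bears the isopropyl group beside its hydrogen, and N8 bears the amino group on its new double bond to C1.

B3LYP-D3(BJ)/def2-SVP, gas phase, for energies, geometries and harmonic frequencies alike; in this class one molecule passes through the saddle point, and both barriers count from the minimum at the reactant end of the path.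

Vibrations keep half a quantum each even at absolute zero: the zero-point energy; its change on the way to the saddle point goes into the barrier.

This step's barrier goes from 67.6 kcal/mol in electronic energy to 64.6 kcal/mol with zero-point energy: by -3.0 kcal/mol.

The class is counted over 76 steps: their median correction is -2.2 kcal/mol, and four in five of them fall between -3.1 kcal/mol and -1.5 kcal/mol; the step told here lies inside that range.

To estimate a further step of this class, take 2.2 kcal/mol off its electronic barrier and expect to be within 0.9 kcal/mol, as for at least four in five counted steps.

On this step the rule predicts 65.4 kcal/mol, the calculation finds 64.6 kcal/mol, 0.8 kcal/mol away, inside the margin.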